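What can be read off the drawing before any energy is known? In `CCC(=O)[N-:2][N+:8](C)=[CH2:3]`, N2 bears a propanoyl group and a formal negative charge. Its neighbour N8 bears a methyl group and a formal positive charge, and N8 is double-bonded to the methylene carbon C3, which otherwise bears only hydrogens. In `FC[C:1]#[CH:7]`, the triple bond joins C7, which bears a hydrogen, to C1, which bears the fluoromethyl group. The two ends of the chain N2, N8, C3 have to find the two ends of that triple bond, and two pairings are open. What has to be settled is which alkyne carbon goes to which end.

One pairing is drawn as `CCC(=O)[N-:2][N+:8](C)=[CH2:3].FC[C:1]#[CH:7]>>CCC(=O)[N:2]1[N:8](C)[CH2:3][CH:7]=[C:1]1CF`: C3-C7 forms and N2-C1 forms, and the fluoromethyl group ends up on the ring carbon bonded to nitrogen. This is the substituted carbon at nitrogen path. The other is drawn as `CCC(=O)[N-:2][N+:8](C)=[CH2:3].FC[C:1]#[CH:7]>>CCC(=O)[N:2]1[N:8](C)[CH2:3][C:1](CF)=[CH:7]1`: C3-C1 forms and N2-C7 forms, and the fluoromethyl group ends up on the ring carbon bonded to C3. This is the substituted carbon at carbon path. The products, `CCC(=O)[N:2]1[C:1](CF)=[CH:7][CH2:3][N:8]1C` and `CCC(=O)[N:2]1[CH:7]=[C:1](CF)[CH2:3][N:8]1C`, each hold a five-membered ring. On both paths C3-N8 drops to a single bond and C1-C7 drops to a double bond.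

Which pairing should one bet on from the structures alone? The forecaster reasoned that N2 would be the nucleophilic end of the chain and that C3 would be the electrophilic end. The forecaster argued that the fluoromethyl group would withdraw electrons inductively and would make C7 the better acceptor for N2. That would pair N2 with C7 and C3 with C1. The forecaster thought that the carbonyl group and the fluoromethyl group would get in each other's way beside N2 on the rival path. The forecaster expected that the substituted carbon at carbon path would have the lower barrier and guessed a figure for the gap.

What follows is electronic energy at ωB97M-V/def2-TZVP on geometries from B3LYP-D3(BJ)/def2-SVP in the gas phase, with each barrier counted from the separated molecules, wherever nothing else is named. First the direction: the blind forecast that the substituted carbon at carbon path would have the lower barrier holds: the barrier in electronic energy above the separated molecules at ωB97M-V/def2-TZVP//B3LYP-D3(BJ)/def2-SVP in the gas phase on the substituted carbon at carbon path, 9.6 kcal/mol, is lower than that on the substituted carbon at nitrogen path, 10.8 kcal/mol. The blind forecast of 2.0 kcal/mol for the gap by which the substituted carbon at carbon path would lie below the other, both barriers taken in electronic energy above the separated molecules at ωB97M-V/def2-TZVP//B3LYP-D3(BJ)/def2-SVP in the gas phase, came out 0.8 kcal/mol too large, which counts as a hit.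

What does the calculation make of the fork itself? The substituted carbon at carbon path is favoured over the substituted carbon at nitrogen path, of the paths computed, and the barrier in electronic energy above the separated molecules at ωB97M-V/def2-TZVP//B3LYP-D3(BJ)/def2-SVP in the gas phase of the substituted carbon at carbon path lies 1.2 kcal/mol below that of the substituted carbon at nitrogen path.

What do the two transition states look like? By bond order is meant the Wiberg bond order in the IAO basis, at B3LYP-D3(BJ)/def2-SVP. Take the pairing that joins C3 to C7. C3-C7 stands at 32% of its change in bond order at the transition state of the substituted carbon at nitrogen path, and N2-C1 stands at 19% of its change in bond order. The two forming bonds have made 26% of their change in bond order on average. Now the pairing that joins C3 to C1. C3-C1 stands at 24% of its change in bond order at the transition state of the substituted carbon at carbon path, and N2-C7 stands at 24% of its change in bond order. The two forming bonds have made 24% of their change in bond order on average.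

Does one transition state stand nearer the products than the other? The mean share of their change in bond order that the two forming bonds have made at the transition state of the substituted carbon at nitrogen path, 26%, and that at the transition state of the substituted carbon at carbon path, 24%, are about the same, and the transition state is early in both paths.

Are the two new bonds shared out evenly within each transition state? The synchronicity at the transition state of the substituted carbon at nitrogen path, 0.73, is smaller than that at the transition state of the substituted carbon at carbon path, 0.99. N2-C7 and C3-C1 are about equally far along at the transition state of the substituted carbon at carbon path.

Is the gap already there in the products? The reaction energy in electronic energy between the separate, relaxed molecules of the two sides at ωB97M-V/def2-TZVP//B3LYP-D3(BJ)/def2-SVP in the gas phase on the substituted carbon at nitrogen path, -66.8 kcal/mol, and that on the substituted carbon at carbon path, -66.7 kcal/mol, are about the same.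

Does the gap hang on the method? The barrier in electronic energy above the separated molecules at B3LYP-D3(BJ)/def2-SVP in the gas phase on the substituted carbon at nitrogen path, 5.6 kcal/mol, and that on the substituted carbon at carbon path, 4.6 kcal/mol, are about the same.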